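How high is the barrier of this step, and how much does the number differ from one level of theory to the next?

The bonds change in a ring of atoms, and that ring is where we begin. Here is the step as drawn: `CC[C@H:9]([C:3]#[CH:5])[O:6][S:2]C>>CC[CH:9]=[C:3]=[CH:5][S@@:2](C)=[O:6]`. Follow the labels around. C9 carries O6, O6 carries S2, and C9 also carries C3, which is triply bonded to C5. At the saddle point the reacting atoms C9, C3, C5, S2 and O6 form a ring of five atoms. C5-S2 forms and C9-O6 breaks. Reading the two drawings side by side, C3-C9 rises to a double bond, O6-S2 rises to a double bond, and C5-C3 is triple on the left and double on the right. The methyl group stays on S2 and the ethyl group stays on C9.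

The step drawn here, read from left to right, is a [2,3]-sigmatropic rearrangement of a propargylic sulfenate to an allenyl sulfoxide.

The saddle point and the minima on both sides were optimised at B3LYP-D3(BJ)/def2-SVP, and every other level is a single point on those geometries. So there are two things to ask. How high is the barrier at each level? And what does each level say about the energy of the product relative to the reactant?

The setting, unless another is named: electronic energy, B3LYP-D3(BJ)/def2-SVP, the gas phase, with a barrier measured from the reactant at its lowest located minimum. Start with the geometry's own level, where the calculation finds a 20.4 kcal/mol barrier at B3LYP-D3(BJ)/def2-SVP in the gas phase, in electronic energy, above the reactant at its lowest located minimum. Staying with this basis set, the single point at the next level yields a 22.6 kcal/mol barrier at B3LYP/def2-SVP//B3LYP-D3(BJ)/def2-SVP in the gas phase, in electronic energy, above the reactant at its lowest located minimum. A third level with this basis set brings a 21.2 kcal/mol barrier at PBE0-D3(BJ)/def2-SVP//B3LYP-D3(BJ)/def2-SVP in the gas phase, in electronic energy, above the reactant at its lowest located minimum. Now the basis set changes too, and the step has a 27.6 kcal/mol barrier at M06-2X/6-31G(d)//B3LYP-D3(BJ)/def2-SVP in the gas phase, in electronic energy, above the reactant at its lowest located minimum. The same name with a second basis set gives a 24.2 kcal/mol barrier at M06-2X/def2-TZVP//B3LYP-D3(BJ)/def2-SVP in the gas phase, in electronic energy, above the reactant at its lowest located minimum. The remaining level supplies a 22.8 kcal/mol barrier at ωB97M-V/def2-TZVP//B3LYP-D3(BJ)/def2-SVP in the gas phase, in electronic energy, above the reactant at its lowest located minimum.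

Now the reaction energies, from `C#C[C@@H](CC)OSC` to `CCC=C=C[S@@](C)=O`, taken in the same sequence of levels. The geometry's own level assigns the step a 4.8 kcal/mol reaction energy at B3LYP-D3(BJ)/def2-SVP in the gas phase, in electronic energy, between the reactant and the product, each at its lowest located minimum. Next stand a 5.9 kcal/mol reaction energy at B3LYP/def2-SVP//B3LYP-D3(BJ)/def2-SVP in the gas phase, in electronic energy, between the reactant and the product, each at its lowest located minimum and a 3.3 kcal/mol reaction energy at PBE0-D3(BJ)/def2-SVP//B3LYP-D3(BJ)/def2-SVP in the gas phase, in electronic energy, between the reactant and the product, each at its lowest located minimum. Then come an 8.8 kcal/mol reaction energy at M06-2X/6-31G(d)//B3LYP-D3(BJ)/def2-SVP in the gas phase, in electronic energy, between the reactant and the product, each at its lowest located minimum and a -0.5 kcal/mol reaction energy at M06-2X/def2-TZVP//B3LYP-D3(BJ)/def2-SVP in the gas phase, in electronic energy, between the reactant and the product, each at its lowest located minimum. The sequence closes with a -2.5 kcal/mol reaction energy at ωB97M-V/def2-TZVP//B3LYP-D3(BJ)/def2-SVP in the gas phase, in electronic energy, between the reactant and the product, each at its lowest located minimum.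

How far does each barrier stand from the one at the geometry's own level? Go through the levels once more in the same sequence. To begin, with B3LYP-D3(BJ)/def2-SVP as the reference, B3LYP/def2-SVP//B3LYP-D3(BJ)/def2-SVP gives a barrier, counted from the reactant at its lowest located minimum, that is 2.2 kcal/mol higher, in electronic energy in the gas phase. For the third level on this basis set, with B3LYP-D3(BJ)/def2-SVP as the reference, PBE0-D3(BJ)/def2-SVP//B3LYP-D3(BJ)/def2-SVP moves the barrier, counted from the reactant at its lowest located minimum, by no more than 0.8 kcal/mol, in electronic energy in the gas phase: the two values count as about the same. Where the basis set changes too, with B3LYP-D3(BJ)/def2-SVP as the reference, M06-2X/6-31G(d)//B3LYP-D3(BJ)/def2-SVP gives a barrier, counted from the reactant at its lowest located minimum, that is 7.2 kcal/mol higher, in electronic energy in the gas phase. With the second basis set of that name, with B3LYP-D3(BJ)/def2-SVP as the reference, M06-2X/def2-TZVP//B3LYP-D3(BJ)/def2-SVP gives a barrier, counted from the reactant at its lowest located minimum, that is 3.8 kcal/mol higher, in electronic energy in the gas phase. And for the remaining level, with B3LYP-D3(BJ)/def2-SVP as the reference, ωB97M-V/def2-TZVP//B3LYP-D3(BJ)/def2-SVP gives a barrier, counted from the reactant at its lowest located minimum, that is 2.4 kcal/mol higher, in electronic energy in the gas phase.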